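`COC(=O)[c:2]1[n:8][n:7][cH:1][n:11][n:3]1.FC(F)(F)[C:9]#[CH:10]`

Which bonds have to be made, and between which atoms? Look for C2-C10 and C1-C9 in the step as drawn: `COC(=O)[c:2]1[n:8][n:7][cH:1][n:11][n:3]1.FC(F)(F)[C:9]#[CH:10]>>COC(=O)[C@:2]12[N:8]=[N:7][C@H:1]([N:11]=[N:3]1)[C:9](C(F)(F)F)=[CH:10]2`. As drawn, from left to right, this step is a Diels-Alder reaction of an azine with an alkyne.

What do you start from? The azine is a six-membered ring of two carbons and four nitrogens. C2 is linked to C1 through N8 and N7 on one side and through N3 and N11 on the other. C2 carries a methyl ester group, and C1 carries a hydrogen. The alkyne has its triple bond between C9 and C10: C9 bears the trifluoromethyl group, and C10 bears a hydrogen.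

Which end goes where? C10, the alkyne carbon with the hydrogen, bonds to C2, the ring carbon with the ester group. C9, the alkyne carbon with the trifluoromethyl group, bonds to C1, the ring carbon with the hydrogen.

And what is lost? No atom leaves, and no bond is drawn as broken: every atom of both molecules stands in the one product. What you see instead is a new order in bonds already there. C2-N3, C2-N8, N7-C1 and N11-C1 each drop to a single bond. N3-N11 and N8-N7 each rise to a double bond. C10-C9, a triple bond in the alkyne, is a double bond in the product.

What is the product, then? It is a bicyclic cage with C2 and C1 as its bridgeheads, joined by three bridges of two atoms each: N8 and N7, N3 and N11, C10 and C9. Any two of these bridges make a six-membered ring with C2 and C1.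

The two reaction energies told here are taken between the separate, relaxed molecules of the two sides, as the product side's energy less the reactant side's; geometries, harmonic frequencies and energies are all computed at B3LYP-D3(BJ)/def2-SVP in the gas phase; throughout this class two molecules become one. For this step the calculation gives a reaction energy of -50.8 kcal/mol in electronic energy and of -47.8 kcal/mol with zero-point energy: its correction is +3.0 kcal/mol. Zero-point energy is what vibrations hold even at absolute zero, and the correction is its change from the reactant side to the product side; two molecules end as one, so free motion has turned into further vibrations, and the product side holds more zero-point energy. Leaving the class aside and counting all 30,156 computed steps in which two molecules become one, none larger than 28 non-hydrogen atoms, the correction has a median of +4.5 kcal/mol, and four in five lie between +3.4 kcal/mol and +5.6 kcal/mol; for a similar step of a class not counted here the rule by the count of molecules says: add 4.5 kcal/mol to its electronic reaction energy; margin 1.1 kcal/mol. That count is mostly of cycloadditions, though, and a whole class of any kind can lie outside its margin. In this class by itself 182 steps are counted: a median correction of +3.5 kcal/mol, with four in five from +3.0 kcal/mol to +3.9 kcal/mol; this step lies at the lower end of that range. On a further step of the class the estimate of the reaction energy with zero-point energy is its electronic reaction energy plus 3.5 kcal/mol, with a margin of 0.5 kcal/mol, that range's farthest reach from its median, which covers at least four in five of the counted steps; a margin here is on the correction alone, not on the reaction energy's own accuracy. For this step the count of molecules alone leads to -46.3 kcal/mol, the calculation to -47.8 kcal/mol: a gap of 1.5 kcal/mol, outside the count's margin of 1.1 kcal/mol. The class's rule, worked likewise: -50.8 kcal/mol plus 3.5 kcal/mol gives -47.3 kcal/mol, and that lies 0.5 kcal/mol from the computed -47.8 kcal/mol, inside the class's margin of 0.5 kcal/mol; here the class's rule comes nearer.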